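How does an isocyanide add to a tetrazine that carries two ester groups, and what does the path of that step look like?

Let us begin at the reactant end of the path and read the two structures slowly. One partner is `C[N+:9]#[C-:6]`: a methyl group sits on N9, and N9 is joined by a triple bond to the terminal carbon C6, with a formal plus charge on N9 and a formal minus charge on C6. The other partner is `COC(=O)[c:7]1[n:2][n:5][c:11](C(=O)OC)[n:8][n:1]1`. It is a six-membered ring of four nitrogens and two carbons. Going round it you meet C7, N2, N5, C11, N8 and N1. The ring carbons C7 and C11 stand opposite each other, and each bears an ester group. The whole step as drawn is `C[N+:9]#[C-:6].COC(=O)[c:7]1[n:2][n:5][c:11](C(=O)OC)[n:8][n:1]1>>COC(=O)[C@@:7]12[C:6](=[N:9]C)[C@@:11](C(=O)OC)([N:5]=[N:2]1)[N:8]=[N:1]2`.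

The step drawn here, read from left to right, is a [4+1] cycloaddition of an isocyanide to a 1,2,4,5-tetrazine.

Now compare the two sides atom by atom. Two bonds form, C6-C7 and C6-C11, and both end on the same carbon, C6. In the product C6 bridges C7 and C11. C6-N9, a triple bond in the isocyanide, is drawn double there, with the methyl group still on N9. N1-N8 and N5-N2 are drawn as double bonds in the product, and C7-N1, C7-N2, N8-C11 and C11-N5 as single bonds. C7 and C11 are alike as drawn. The drawing leaves the rest open: how high, where, and in what order.

A word on the numbers to come: barriers are counted from the complex of the two partners; unless something else is named they are given in electronic energy, in the gas phase, at B3LYP-D3(BJ)/def2-SVP. Also, by bond order is meant the Wiberg bond order in the IAO basis.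

Take the distances from C6 to C7 and to C11. 2% into the stretch of the path in which the bonds change, the electronic energy at B3LYP-D3(BJ)/def2-SVP in the gas phase stands at 6.5 kcal/mol above the complex of the two partners; C6-C7 is 2.67 Å long (bond order 0.05), C6-C11 is 2.67 Å long (0.05).

How high does the energy go? The path carries a barrier in electronic energy above the complex of the two partners at B3LYP-D3(BJ)/def2-SVP in the gas phase that comes to 16.9 kcal/mol. Beside it stands a barrier in electronic energy above the complex of the two partners at ωB97M-V/def2-TZVP//B3LYP-D3(BJ)/def2-SVP in the gas phase that comes to 18.6 kcal/mol.

Where does that transition state lie on the path? The transition state comes at 45% of the stretch of the path in which the bonds change. Judged by how far the bond changes have come, the transition state is central.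

Do C6-C7 and C6-C11 change together, or one after the other? Along the path C6-C11 changes before C6-C7. In numbers, C6-C11 reaches half of its change at 43% of the stretch of the path in which the bonds change, and C6-C7 reaches half of its change at 69% of that stretch. C6-C11 is further along than C6-C7 at the transition state. The path has a single stage.

Turn back to C6 and its two neighbours C7 and C11. 97% into the stretch of the path in which the bonds change, the electronic energy at B3LYP-D3(BJ)/def2-SVP in the gas phase stands at 3.8 kcal/mol above the complex of the two partners; C6-C7 is 1.67 Å long (bond order 0.77), C6-C11 is 1.60 Å long (0.82). The point at 97% of that stretch is not the path's end: its energy stands 4.0 kcal/mol above the minimum at the product end of the path. The calculation gives a reaction energy in electronic energy between the minima at the two ends of the path at B3LYP-D3(BJ)/def2-SVP in the gas phase that comes to -0.2 kcal/mol.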